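`C[CH:1]1[C:5](=O)[CH2:8][C:9]1=O`

Four atoms carry all the change here: C1, C5, C8 and C9. At the saddle point the reacting atoms form a ring of four atoms. I start from the drawn reactant, `C[CH:1]1[C:5](=O)[CH2:8][C:9]1=O`. C1 bears a methyl group. C5 and C9 are the two carbonyl carbons. C8 is the methylene carbon between them.

Now I read the products. One is `C[CH:1]=[C:5]=O`, which keeps C1 and C5. The other is `O=[C:9]=[CH2:8]`, which keeps C8 and C9. So the molecule splits into two fragments. I commit to the bond list. C1-C9 breaks. C8-C5 breaks. C1-C5 rises to a double bond. C8-C9 rises to a double bond. The carbon-oxygen double bonds stay where they are drawn. That is the whole step: `C[CH:1]1[C:5](=O)[CH2:8][C:9]1=O>>C[CH:1]=[C:5]=O.O=[C:9]=[CH2:8]`.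

The saddle point and the minima on both sides were optimised at B3LYP-D3(BJ)/def2-SVP. Every other level is a single point on those structures. That leaves my questions. How high is the barrier? How much does the number move when the level changes? Which way does each shift go?

I need a convention before any energy. Here it is: barriers are counted from the minimum at the reactant end of the path; unless something else is named they are given in electronic energy, in the gas phase, at B3LYP-D3(BJ)/def2-SVP.

I take the shifts before the barriers. I begin with the level that keeps the basis set of the geometry. In the calculation, going from B3LYP-D3(BJ)/def2-SVP to B3LYP/def2-SVP//B3LYP-D3(BJ)/def2-SVP, in electronic energy in the gas phase, moves the barrier, counted from the minimum at the reactant end of the path, by 0.5 kcal/mol, which counts as about the same. Next I turn to another functional with another basis set. There, going from B3LYP-D3(BJ)/def2-SVP to M06-2X/def2-TZVP//B3LYP-D3(BJ)/def2-SVP, in electronic energy in the gas phase, moves the barrier, counted from the minimum at the reactant end of the path, by 0.9 kcal/mol, which counts as about the same. One level remains. For it, going from B3LYP-D3(BJ)/def2-SVP to ωB97M-V/def2-TZVP//B3LYP-D3(BJ)/def2-SVP, in electronic energy in the gas phase, raises the barrier, counted from the minimum at the reactant end of the path, by 3.3 kcal/mol.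

Now the barriers themselves, in the same order of levels. I keep them side by side as computed values for this one saddle point: keeping the structures of the saddle point and of the minima on both sides as B3LYP-D3(BJ)/def2-SVP gave them, the barrier in electronic energy above the minimum at the reactant end of the path in the gas phase is 41.4 kcal/mol at B3LYP-D3(BJ)/def2-SVP, 41.9 kcal/mol at B3LYP/def2-SVP, 42.3 kcal/mol at M06-2X/def2-TZVP and 44.7 kcal/mol at ωB97M-V/def2-TZVP.

What does the step cost from end to end? I go through the levels once again. The geometry's own level yields a reaction energy in electronic energy between the minima at the two ends of the path at B3LYP-D3(BJ)/def2-SVP in the gas phase that comes to 22.6 kcal/mol. The first single point has a reaction energy in electronic energy between the minima at the two ends of the path at B3LYP/def2-SVP//B3LYP-D3(BJ)/def2-SVP in the gas phase that comes to 21.3 kcal/mol. The second comes with a reaction energy in electronic energy between the minima at the two ends of the path at M06-2X/def2-TZVP//B3LYP-D3(BJ)/def2-SVP in the gas phase that comes to 20.6 kcal/mol. The third closes the list with a reaction energy in electronic energy between the minima at the two ends of the path at ωB97M-V/def2-TZVP//B3LYP-D3(BJ)/def2-SVP in the gas phase that comes to 23.7 kcal/mol.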